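Look at what hangs on the reacting atoms in `C/[N:8]=[C:2](\C)[O:4][C:9](=O)C1CCC1>>C[N:8]([C:2](C)=[O:4])[C:9](=O)C1CCC1`. N8 carries a methyl group and is double-bonded to C2. C2 carries a second methyl group and a single bond to O4. O4 links on to C9, an acyl carbon with its own carbonyl oxygen and a cyclobutyl ring. The two methyl groups are drawn on the same side of the double bond between C2 and N8. Across the arrow the acyl group has moved from oxygen to nitrogen. N8-C9 forms, O4-C9 breaks, C2-O4 rises to a double bond and C2-N8 drops to a single bond. The step drawn here, read from left to right, is a Mumm rearrangement.

Two questions come out of the drawing: how high is the climb, and how much energy does the step give back? The forecaster reasoned that the lone pair on N8 already pointed at C9. It expected no isomerization about the double bond to be needed. The forecaster pictured C9 going roughly tetrahedral inside a tight cyclic arrangement of N8, C2, O4 and C9. Such an arrangement should carry real angle distortion. The forecaster judged the imidate nitrogen a weak nucleophile. The forecaster thought the cyclobutyl group and the methyl groups would matter little. The forecaster expected a barrier that heating could still clear. The forecaster argued that two amide-type carbonyl groups on one nitrogen would be steadier than one ester group plus one imidate. It expected the new carbon-oxygen double bond at C2 to push the step clearly downhill.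

What follows is electronic energy at ωB97M-V/def2-TZVP on geometries from B3LYP-D3(BJ)/def2-SVP in the gas phase wherever nothing else is named, with each barrier counted from the reactant at its lowest located minimum. The climb to the saddle point comes out as a 19.1 kcal/mol barrier in electronic energy above the reactant at its lowest located minimum at ωB97M-V/def2-TZVP//B3LYP-D3(BJ)/def2-SVP in the gas phase. The blind forecast of 27.0 kcal/mol for the barrier in electronic energy above the reactant at its lowest located minimum at ωB97M-V/def2-TZVP//B3LYP-D3(BJ)/def2-SVP in the gas phase lies 7.9 kcal/mol over the calculated value.

Now the same structures under other levels. On the geometries optimised at B3LYP-D3(BJ)/def2-SVP, the saddle point's and those of the minima on both sides, the barrier in electronic energy above the reactant at its lowest located minimum in the gas phase comes to 17.6 kcal/mol at B3LYP-D3(BJ)/def2-SVP, 18.5 kcal/mol at B3LYP/6-31G(d), 17.6 kcal/mol at B3LYP-D3(BJ)/def2-TZVP, 21.5 kcal/mol at M06-2X/def2-TZVP and 19.1 kcal/mol at ωB97M-V/def2-TZVP. Each of these can be set against the level that made the geometries. In the first comparison, going from B3LYP-D3(BJ)/def2-SVP to B3LYP-D3(BJ)/def2-TZVP//B3LYP-D3(BJ)/def2-SVP, in electronic energy in the gas phase, moves the barrier, counted from the reactant at its lowest located minimum, by 0.0 kcal/mol, which counts as about the same. In the second, going from B3LYP-D3(BJ)/def2-SVP to B3LYP/6-31G(d)//B3LYP-D3(BJ)/def2-SVP, in electronic energy in the gas phase, moves the barrier, counted from the reactant at its lowest located minimum, by 0.9 kcal/mol, which counts as about the same. In the third, going from B3LYP-D3(BJ)/def2-SVP to M06-2X/def2-TZVP//B3LYP-D3(BJ)/def2-SVP, in electronic energy in the gas phase, raises the barrier, counted from the reactant at its lowest located minimum, by 3.9 kcal/mol.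

The step leads to the imide `C[C:2](=[O:4])[N:8](C)[C:9](=O)C1CCC1`, with both acyl groups and the methyl group on N8. The path has a reaction energy in electronic energy between the minima at the two ends of the path at ωB97M-V/def2-TZVP//B3LYP-D3(BJ)/def2-SVP in the gas phase that comes to -17.9 kcal/mol. The path also has a reaction energy in electronic energy between the minima at the two ends of the path at B3LYP-D3(BJ)/def2-SVP in the gas phase that comes to -20.3 kcal/mol. The two molecules have a reaction energy in electronic energy between the separate, relaxed molecules of the two sides at ωB97M-V/def2-TZVP//B3LYP-D3(BJ)/def2-SVP in the gas phase that comes to -16.5 kcal/mol. The blind forecast of -19.0 kcal/mol for the reaction energy in electronic energy between the separate, relaxed molecules of the two sides at ωB97M-V/def2-TZVP//B3LYP-D3(BJ)/def2-SVP in the gas phase lies 2.5 kcal/mol under the calculated value.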